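What has to be broken and made in `N#CC[C@@H:2]1[CH:5]=[CH:4][CH2:1][S:6]1(=O)=O>>N#CC/[CH:2]=[CH:5]/[CH:4]=[CH2:1].O=[S:6]=O`?

As drawn, from left to right, this step is a cheletropic loss of sulfur dioxide from a 3-sulfolene to a diene.

C2-S6 and C1-S6 break, and no pair of atoms that stood apart becomes bonded. C2-C5 rises to a double bond. C4-C1 rises to a double bond. C5-C4 drops to a single bond.

The reactant is a cyclic sulfone with a five-membered ring. Its ring atoms run S6, C2, C5, C4, C1 and back to S6, with the ring's one carbon-carbon double bond between C5 and C4. S6 carries two doubly bonded oxygens. C2 is a stereocentre, bearing one hydrogen and a cyanomethyl group, whose methylene carbon links C2 to the nitrile carbon. C1 is a methylene carbon between C4 and S6.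

The product side holds two separate molecules. One is sulfur dioxide, made of S6 and its two doubly bonded oxygens, with S6 bonded to neither carbon. The other is an open-chain nitrile. Its chain runs C1, C4, C5, C2, a conjugated diene with C1 as the terminal methylene end. C2 is now an alkene carbon bearing one hydrogen and the cyanomethyl group, and the double bond at C2 is drawn trans.

Each reaction energy is taken between the separate, relaxed molecules of the two sides; all energies are electronic energies in the gas phase; the geometries come from B3LYP-D3(BJ)/def2-SVP and stay the same at both levels. This step's reaction energy reads 6.7 kcal/mol at B3LYP-D3(BJ)/def2-SVP and 15.3 kcal/mol at ωB97M-V/def2-TZVP, a shift of +8.6 kcal/mol. Among the 493 steps counted for this class, the shift has a median of +8.8 kcal/mol, eight of ten from +7.6 kcal/mol to +10.1 kcal/mol; among those counted, this step lies inside that span. For a further step of this class, add 8.8 kcal/mol to the value at B3LYP-D3(BJ)/def2-SVP, and the result estimates that step's reaction energy at ωB97M-V/def2-TZVP, give or take 1.3 kcal/mol, as far as that span reaches from the median; the margin tells how well the one level can stand in for the other in this class, not how accurate either is. Worked on this step, 6.7 kcal/mol plus 8.8 kcal/mol makes 15.5 kcal/mol, where ωB97M-V/def2-TZVP gives 15.3 kcal/mol, a gap of 0.2 kcal/mol, inside the margin.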